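`CS[c:2]1o[cH:3][cH:7][cH:9]1.FC(F)C[CH:6]=[O:4]`

C3-C6 and C2-O4 are the two bonds to form in `CS[c:2]1o[cH:3][cH:7][cH:9]1.FC(F)C[CH:6]=[O:4]>>CS[C@@:2]12O[C@@H:3]([CH:7]=[CH:9]1)[C@@H:6](CC(F)F)[O:4]2`. In the same step C6-O4 drops to a single bond, C3-C7 and C9-C2 each drop to a single bond, and C7-C9 rises to a double bond.

What is varied, and where does it sit? The furan ring `CS[c:2]1[cH:9][cH:7][cH:3]o1` is the partner in both reactions, with its methylthio group on C2. The aldehyde is what differs. The difluoromethyl member uses `[O:4]=[CH:6]CC(F)F`, where a methylene on C6 carries the difluoromethyl group. The fluoro member uses `[O:4]=[CH:6]CF`, where the carbon on C6 carries one fluorine. The change therefore sits on the carbon next to C6, an atom that gains a bond, and on what hangs from that carbon. C2, the other end of the furan ring, stands further off.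

That leaves three questions. How high is the barrier in each member? Which of the two new bonds has come further at each transition state? Where does the step end?

The barrier comes first. Unless something else is named, an energy here is an electronic energy at ωB97M-V/def2-TZVP on geometries from B3LYP-D3(BJ)/def2-SVP in the gas phase and a barrier is counted from the separated molecules. In the calculation, from the fluoro member to the difluoromethyl member the barrier in electronic energy above the separated molecules at ωB97M-V/def2-TZVP//B3LYP-D3(BJ)/def2-SVP in the gas phase goes up by 1.8 kcal/mol, from 16.7 kcal/mol to 18.5 kcal/mol.

Now the transition states. In both members the reacting atoms form a ring of six atoms, endo. By bond order is meant the Wiberg bond order in the IAO basis, by charge the IAO charge, at B3LYP-D3(BJ)/def2-SVP. C6 stands next to the change. The bond to ask about is therefore C3-C6, and then its partner C2-O4. C3-C6 is further along than C2-O4 at the transition state of the difluoromethyl member. For the other aldehyde, at the transition state of the fluoro member, C2-O4 is less advanced than C3-C6.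

How do the two members compare in bond progress and in the charges on the four atoms that gain bonds or change theirs? Set side by side, the two members are about the same in the share of its change in bond order that C3-C6 has made, the share of its change in bond order that C2-O4 has made, the charge on C3, the charge on C2, the charge on C6 and the charge on O4, all at the transition state. As for the place of the saddle point on the path, the transition state is central in both members.

Where does the step end? The products are the bicyclic `CS[C@:2]12[CH:9]=[CH:7][C@H:3](O1)[C@@H:6](CC(F)F)[O:4]2` and `CS[C@:2]12[CH:9]=[CH:7][C@H:3](O1)[C@@H:6](CF)[O:4]2`, in which C2 holds the methylthio group, the ring oxygen and O4. The reaction energy in electronic energy between the separate, relaxed molecules of the two sides at ωB97M-V/def2-TZVP//B3LYP-D3(BJ)/def2-SVP in the gas phase for the fluoro member, -1.6 kcal/mol, and that for the difluoromethyl member, -1.4 kcal/mol, are about the same.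

Does the barrier depend on the method used for the geometries? With that method, the barrier in electronic energy above the separated molecules at B3LYP-D3(BJ)/def2-SVP in the gas phase for the difluoromethyl member, 16.0 kcal/mol, is higher than that for the fluoro member, 13.6 kcal/mol.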